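`C=[C:4]([O:1]C)[CH:3](C)[O:6]O`

Two bonds to make, C3-O1 and C4-O6, and two to break, C3-O6 and C4-O1: that is all of `C=[C:4]([O:1]C)[CH:3](C)[O:6]O>>C=[C:4]([O:6]O)[CH:3](C)[O:1]C`, and we write it across the board and read it slowly. On the left, in `C=[C:4]([O:1]C)[CH:3](C)[O:6]O`, C4 carries the methylene end and the methoxy group through O1, and its neighbour C3 carries a methyl group, a hydrogen and the hydroperoxy group through O6. On the right, in `C=[C:4]([O:6]O)[CH:3](C)[O:1]C`, the same carbon skeleton stands, and the two oxygen groups have traded places: the hydroperoxy group sits on C4 through O6, and the methoxy group sits on C3 through O1. The oxygen-oxygen bond beyond O6 stays as drawn, and so does the double bond at C4. The reacting atoms C3, C4, O1 and O6 form a ring of four atoms at the transition state. What we want from the calculation is a walk along the path, from the reactant end to the product end, with these labels in view.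

We fix our terms here. Barriers are counted from the minimum at the reactant end of the path; unless something else is named they are given in electronic energy, in the gas phase, at B3LYP-D3(BJ)/def2-SVP. By bond order is meant the Wiberg bond order in the IAO basis.

We look at all four pairs of atoms, C3-O1, C4-O6, C3-O6 and C4-O1. 3% into the stretch of the path in which the bonds change, the electronic energy at B3LYP-D3(BJ)/def2-SVP in the gas phase stands at 33.1 kcal/mol above the minimum at the reactant end of the path; C3-O1 is 2.16 Å long (bond order 0.04), C4-O6 is 2.33 Å long (0.02), C3-O6 is 1.62 Å long (0.83), C4-O1 is 1.52 Å long (0.90).

Where on this stretch does the transition state lie? The transition state lies at 48% of the stretch of the path in which the bonds change. And how far have the four bonds come at that point? The four forming and breaking bonds have made 50% of their change in bond order at the transition state, on average: by that measure (under 40% early, over 60% late) it is central; where it lies on the way, in per cent of the stretch, is another measure. How high does the path stand at the saddle? The calculation finds a barrier of 95.3 kcal/mol in electronic energy above the minimum at the reactant end of the path at B3LYP-D3(BJ)/def2-SVP in the gas phase. Right beside it we set a barrier of 99.2 kcal/mol in electronic energy above the minimum at the reactant end of the path at ωB97M-V/def2-TZVP//B3LYP-D3(BJ)/def2-SVP in the gas phase.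

C4 gives up O1 and takes on O6. Which of its two bonds has come further at the transition state? C4-O1 is further along than C4-O6 at the transition state. At C3 the roles are swapped: O6 goes and O1 comes. Which of those two has come further there? C3-O6 is further along than C3-O1 at the transition state.

Do the bonds change together or one after the other? Along the path C3-O6 changes before C4-O6, and along the path C4-O1 changes before C4-O6. The path runs in one stage.

We turn to the new bonds C3-O1 and C4-O6, and keep the two old ones in view. 75% into the stretch of the path in which the bonds change, the electronic energy at B3LYP-D3(BJ)/def2-SVP in the gas phase stands at 68.1 kcal/mol above the minimum at the reactant end of the path; C3-O1 is 1.66 Å long (bond order 0.76), C4-O6 is 1.84 Å long (0.66), C3-O6 is 2.19 Å long (0.06), C4-O1 is 2.10 Å long (0.09). The point at 75% of that stretch is not the path's end: its energy stands 68.2 kcal/mol above the minimum at the product end of the path. The calculation gives a reaction energy of -0.1 kcal/mol in electronic energy between the minima at the two ends of the path at B3LYP-D3(BJ)/def2-SVP in the gas phase.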